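Student: How high is the barrier for `CO[CH2:8][C@@H:9](C)[O:3][C:4](C)=[O:7]>>CO/[CH:8]=[CH:9]/C.C[C:4](=[O:3])[OH:7]`, and what does its transition state look like?

Tutor: The forecaster pictured a single cyclic event in which the carbonyl oxygen O7 would reach back for H8 on C8 and the C9-O3 bond would break. It reasoned that H8, C8, C9, O3, C4 and O7 would form a ring of six atoms. Let us check that against the drawing, atom by atom. C9 carries O3 and a methyl group, C8 carries the methoxy group and H8, and C4 links O3 to O7. Two bonds break, H8-C8 and C9-O3, and one forms, H8-O7. In the drawn products, C8-C9 rises to a double bond, O3-C4 rises to a double bond and C4-O7 drops to a single bond. As drawn, from left to right, this step is an ester pyrolysis (syn elimination of an acid from a carboxylic or carbonic ester).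

Now follow the forecaster toward a barrier. The forecaster reasoned that C9 would take on some positive character. As a secondary carbon with a methyl group, C9 should support that character moderately well and lower the barrier beside a primary ester. The methoxy group on C8 should stabilise the emerging alkene. It should also withdraw electron density from C8. The forecaster judged that these two effects would roughly cancel. It expected a barrier a bit below that of a simple secondary acetate. The C9-O3 bond was expected to be well stretched. The H8-C8 bond should be elongated yet unbroken, with H8 roughly midway to O7. The forecaster reasoned that one bond would be far along and that the other would be only partly gone. The forecaster judged the overall reaction close to thermoneutral beside its barrier, so it expected a central transition state.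

Now let us turn to the calculation and take the bonds one at a time, the way you would at the board. Along the path the bonds change in one stage. The hydrogen starts out on its carbon with H8-C8 measuring 1.10 Å at the reactant end of the path, and the optimised saddle point has H8-C8 measuring 1.29 Å at the transition state. The forecast of 1.35 Å for H8-C8 is 0.06 Å longer than the calculated value and counts as a hit. On the ester side, the reactant has C9-O3 measuring 1.44 Å at the reactant end of the path, and the saddle point has C9-O3 measuring 2.09 Å at the transition state. The forecast of 2.10 Å for C9-O3 is 0.01 Å longer than the calculated value and counts as a hit. The receiving oxygen stands at H8-O7 measuring 1.34 Å, and the acid has H8-O7 measuring 0.98 Å at the product end of the path. The ring carries an angle H8-C8-C9-O3 of 21° at the transition state.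

Student: And how far has each bond come at the saddle point?

Tutor: For that we need a measure of bonding, and here bond orders are Wiberg bond orders in the IAO basis and charges are IAO charges, at B3LYP-D3(BJ)/def2-SVP. The three bonds you counted in the drawing show an H8-O7 bond order of 0.33 at the transition state, an H8-C8 bond order of 0.50 and a C9-O3 bond order of 0.30. The bond order of C9-O3 at the transition state, 0.30, is smaller than that of H8-C8, 0.50. The rest of the ring shows a C8-C9 bond order of 1.31 at the transition state, an O3-C4 bond order of 1.48 and a C4-O7 bond order of 1.39. Put on a common scale, H8-O7 has made 42% of its change in bond order. H8-C8 has made 48% of its change in bond order. C9-O3 has made 67% of its change in bond order. The three forming and breaking bonds have made 52% of their change in bond order on average, with a synchronicity of 0.86 at the transition state. The blind forecast that the transition state would be central holds: the transition state is central.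

Student: That leaves the energy, the question I asked at the start.

Tutor: One convention comes in here: energies are given in electronic energy at PBE0-D3(BJ)/def2-TZVP//B3LYP-D3(BJ)/def2-SVP in the gas phase, unless something else is named, and a barrier is counted from the reactant at its lowest located minimum. Between the two sides of the drawing stands a reaction energy in electronic energy between the separate, relaxed molecules of the two sides at PBE0-D3(BJ)/def2-TZVP//B3LYP-D3(BJ)/def2-SVP in the gas phase that comes to 14.7 kcal/mol. Does a surrounding medium change the picture? Going from the gas phase to the SMD (solvation model based on density) continuum model of acetonitrile at B3LYP-D3(BJ)/def2-SVP, in electronic energy, moves the barrier, counted from the reactant at its lowest located minimum, by 0.6 kcal/mol, which counts as about the same. Next, going from the gas phase to the SMD (solvation model based on density) continuum model of toluene at B3LYP-D3(BJ)/def2-SVP, in electronic energy, moves the barrier, counted from the reactant at its lowest located minimum, by 0.3 kcal/mol, which counts as about the same. For the barrier itself, the barrier in electronic energy above the reactant at its lowest located minimum in the gas phase, always with the saddle point and the minima on both sides as optimised at B3LYP-D3(BJ)/def2-SVP, comes to 47.5 kcal/mol at B3LYP-D3(BJ)/def2-SVP, 49.8 kcal/mol at B3LYP/6-31G(d), 51.7 kcal/mol at ωB97M-V/def2-TZVP, 53.0 kcal/mol at ωB97X-D/def2-SVP and 48.2 kcal/mol at PBE0-D3(BJ)/def2-TZVP. The blind forecast of 43.0 kcal/mol for the barrier in electronic energy above the reactant at its lowest located minimum at PBE0-D3(BJ)/def2-TZVP//B3LYP-D3(BJ)/def2-SVP in the gas phase lies 5.2 kcal/mol under the calculated value.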